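Which bonds have to be made and broken in `COC(=O)C[N+:1](=[CH2:10])[CH-:4][CH:9]=[C:3](C)[CH3:2]>>COC(=O)C[N:1]([CH3:10])/[CH:4]=[CH:9]\[C:3](C)=[CH2:2]`?

H2-C10 has to form and H2-C2 has to break: one hydrogen, H2, passes from C2 to C10. As drawn, from left to right, this step is a [1,6] shift of hydrogen from a methyl group, cis to the dipole on the far carbon of the vinyl group, to the methylene end of a vinyl azomethine ylide, giving an N-methyl-1-aminodiene.

On the left stands the ylide, uncharged overall, with its two formal charges on neighbouring atoms: plus on N1, minus on C4. N1 carries three carbon substituents: C10, doubly bonded to it; C4; and a methylene group that bears the methyl ester. C4 holds one hydrogen and is joined to C9, which holds one hydrogen and is double-bonded to C3. C3 carries two methyl groups, and C2, the one that gives up H2, is one of them.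

On the right stands the aminodiene, with no formal charges. C10 and H2 now belong to a methyl group on N1. C2-C3 rises to a double bond, and C4-C9 rises to a double bond. C3-C9 drops to a single bond, and N1-C10 drops to a single bond. C2 is now a methylene end, and N1 and C3 stand cis across C4-C9 as drawn.

The comparison is of electronic energies in the gas phase; one set of geometries, optimised at B3LYP-D3(BJ)/def2-SVP, serves both levels; by reaction energy is meant the difference between the reactant and the product, each at its lowest located minimum. From M06-2X/def2-TZVP to ωB97M-V/def2-TZVP this step's reaction energy goes from -27.6 kcal/mol to -29.9 kcal/mol; the shift is -2.3 kcal/mol. Within the class, over 127 counted steps, the shift has its median at -1.7 kcal/mol; -2.6 kcal/mol to -1.0 kcal/mol holds eight of ten; among those counted, this step lies inside that span. Given a further step of the class, the estimate of the reaction energy at ωB97M-V/def2-TZVP is the value at M06-2X/def2-TZVP less 1.7 kcal/mol, with a margin of 0.9 kcal/mol, as far as that span reaches from the median; the margin tells how well the one level can stand in for the other in this class, not how accurate either is; the margin, 0.9 kcal/mol, is more than half of the median's 1.7 kcal/mol: the rule tells which way the reaction energy shifts rather than by how much. Applied to this step, the rule turns -27.6 kcal/mol into -29.3 kcal/mol (less 1.7 kcal/mol); the calculation at ωB97M-V/def2-TZVP has -29.9 kcal/mol; the two values lie 0.6 kcal/mol apart, inside the margin; the rule aside, 2.3 kcal/mol separates the value at M06-2X/def2-TZVP from the value at ωB97M-V/def2-TZVP.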